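`CC[O:4][C@@:7]1(COC(C)C)[N:5]=[N:2]1`

I start at C7 in `CC[O:4][C@@:7]1(COC(C)C)[N:5]=[N:2]1>>CC[O:4][C:7]COC(C)C.[N:5]#[N:2]`: C7-N5 and C7-N2 have to break, and no new bond is drawn. The reactant holds a three-membered ring. C7 also carries O4 of an ethoxy group and a methylene bearing an isopropoxy group. N5-N2 is drawn double on the left and triple in the dinitrogen on the right. The other product is a carbon with two bonds, C7.

The step drawn here, read from left to right, is a loss of dinitrogen from a diazirine to a carbene.

One saddle point stands between these two ends. How high is it? Which number do I call its barrier? Does that number move when I change the kind of energy? From which point do I count?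

I need a convention before any energy: unless something else is named, an energy here is an electronic energy at ωB97M-V/def2-TZVP on geometries from B3LYP-D3(BJ)/def2-SVP in the gas phase, and a barrier is counted from the reactant at its lowest located minimum.

My starting number is a 27.7 kcal/mol barrier at ωB97M-V/def2-TZVP//B3LYP-D3(BJ)/def2-SVP in the gas phase, in electronic energy, above the reactant at its lowest located minimum. Now I go through the kinds of energy one at a time. The vibrations at their zero point come in next. That step brings me to a 25.6 kcal/mol barrier at ωB97M-V/def2-TZVP//B3LYP-D3(BJ)/def2-SVP in the gas phase, in electronic energy with zero-point energy, above the reactant at its lowest located minimum.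

Thermal terms are the next addition. The enthalpy of activation is the difference in enthalpy between the saddle point and the reactant. For this step I write down a 25.8 kcal/mol barrier at ωB97M-V/def2-TZVP//B3LYP-D3(BJ)/def2-SVP in the gas phase, in enthalpy, above the reactant at its lowest located minimum.

Then comes the free energy, with every mode treated the same way. The calculation places it at a 25.7 kcal/mol barrier at ωB97M-V/def2-TZVP//B3LYP-D3(BJ)/def2-SVP in the gas phase, in free energy (harmonic, 1 atm), above the reactant at its lowest located minimum.

The treatment of the low modes is my next choice. Switching that treatment brings me to a 25.4 kcal/mol barrier at ωB97M-V/def2-TZVP//B3LYP-D3(BJ)/def2-SVP in the gas phase, in free energy (low modes after Grimme, 1 atm), above the reactant at its lowest located minimum.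

The standard state is the last choice. I take the harmonic case again and note a 25.7 kcal/mol barrier at ωB97M-V/def2-TZVP//B3LYP-D3(BJ)/def2-SVP in the gas phase, in free energy (harmonic, 1 M), above the reactant at its lowest located minimum. The Grimme case stands at a 25.4 kcal/mol barrier at ωB97M-V/def2-TZVP//B3LYP-D3(BJ)/def2-SVP in the gas phase, in free energy (low modes after Grimme, 1 M), above the reactant at its lowest located minimum.

Now the starting point of the count. One molecule enters this step. Its path has a minimum at the reactant end, and I treat that as a starting point of its own. Counted from there, I have a 27.7 kcal/mol barrier at ωB97M-V/def2-TZVP//B3LYP-D3(BJ)/def2-SVP in the gas phase, in electronic energy, above the minimum at the reactant end of the path.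

Where does the step lead? The path closes with a 0.7 kcal/mol reaction energy at B3LYP-D3(BJ)/def2-SVP in the gas phase, in electronic energy, between the minima at the two ends of the path. I also have a -3.3 kcal/mol reaction energy at ωB97M-V/def2-TZVP//B3LYP-D3(BJ)/def2-SVP in the gas phase, in electronic energy, between the minima at the two ends of the path.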